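How much does it cost to take this ring apart: `C[O:1][C@@:5]1(CC(F)F)[N:6]=[N:8]1>>C[O:1][C:5]CC(F)F.[N:6]#[N:8]`? The step drawn here, read from left to right, is a loss of dinitrogen from a diazirine to a carbene. I start with the drawing. The reactant holds a three-membered ring. Its atoms are C5, N6 and N8, with a double bond drawn between the two nitrogens. C5 also carries the methoxy oxygen O1 and a chain that ends in two fluorines. Two bonds break, C5-N6 and C5-N8, and none forms. The carbene carbon C5 keeps O1 and the chain. N6 and N8 leave as dinitrogen, drawn with a triple bond.

I take the two ring bonds on C5 now. The optimised reactant has a C5-N6 distance of 1.46 Å at the reactant end of the path and a C5-N8 distance of 1.46 Å. What do these two bonds look like at the saddle point? The transition state has lengths of 1.71 Å for C5-N6 and 1.99 Å for C5-N8 at the transition state. I need a measure of how far each bond has gone. By bond order is meant the Wiberg bond order in the IAO basis, by charge the IAO charge, at B3LYP-D3(BJ)/def2-SVP. The calculation has C5-N6 with a bond order of 0.68 at the transition state and C5-N8 with a bond order of 0.54. C5-N6 has covered 28% of the way to its product bond order, and C5-N8 has covered 43% of the way to its product bond order. On average the two breaking bonds stand at 36% of their change in bond order. Where on the path does that put me? The transition state is early.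

What about the bonds that stay? I look at the nitrogen pair and at the oxygen on C5. This structure has N6-N8 with a bond order of 2.32 at the transition state and O1-C5 with a bond order of 1.25. Does anything stop on the way down to the products? The path runs in one stage.

Now the price. Unless something else is named, an energy here is an electronic energy at B3LYP-D3(BJ)/def2-TZVP on geometries from B3LYP-D3(BJ)/def2-SVP in the gas phase, and a barrier is counted from the minimum at the reactant end of the path. The climb comes out as a barrier of 24.0 kcal/mol in electronic energy above the minimum at the reactant end of the path at B3LYP-D3(BJ)/def2-TZVP//B3LYP-D3(BJ)/def2-SVP in the gas phase. Where does the step end? I land on a -7.8 kcal/mol reaction energy in electronic energy between the minima at the two ends of the path at B3LYP-D3(BJ)/def2-TZVP//B3LYP-D3(BJ)/def2-SVP in the gas phase.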